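Notes to self on one swapped group. Both reactants are four-membered rings holding one carbon-nitrogen double bond, with a phenyl group on the unsaturated ring carbon: `COC(OC)[C@@H:4]1[CH2:7][C:8](c2ccccc2)=[N:9]1` carries dimethoxymethyl and `c1ccc([C:8]2=[N:9][C@H:4](C3CC3)[CH2:7]2)cc1` carries cyclopropyl. Labels for both: C8 bears the phenyl and is double-bonded to N9, C7 is the ring methylene, and C4 is the saturated carbon bearing the varied group. So the change sits directly on an atom that loses a bond. C7-C4 breaks and the ring opens to a chain. C7-C8 rises to a double bond, giving a terminal methylene. N9-C4 rises to a double bond as well, and C8-N9 drops to a single bond. The whole step for the dimethoxymethyl member is `COC(OC)[C@@H:4]1[CH2:7][C:8](c2ccccc2)=[N:9]1>>COC(OC)/[CH:4]=[N:9]\[C:8](c1ccccc1)=[CH2:7]`.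

The forecaster reasoned that C4 would carry partial radical and partial cationic character at the transition state. The forecaster thought that cyclopropyl would align a bent ring bond with the developing orbital on C4 and stabilize it. It reasoned that dimethoxymethyl would withdraw density inductively from that center. The forecaster judged that the oxygen lone pairs would be too remote to reach the orbital. The forecaster expected the dimethoxymethyl member to have the higher barrier. The forecaster guessed a size for the gap as well.

What follows is electronic energy at ωB97M-V/def2-TZVP on geometries from B3LYP-D3(BJ)/def2-SVP in the gas phase wherever nothing else is named, with each barrier counted from the reactant at its lowest located minimum. The blind forecast that the cyclopropyl member would have the lower barrier holds: the barrier in electronic energy above the reactant at its lowest located minimum at ωB97M-V/def2-TZVP//B3LYP-D3(BJ)/def2-SVP in the gas phase for the cyclopropyl member, 40.3 kcal/mol, is lower than that for the dimethoxymethyl member, 41.8 kcal/mol. As for the size of the gap, the blind forecast of 2.5 kcal/mol for the gap by which the cyclopropyl member would lie below the other, both barriers taken in electronic energy above the reactant at its lowest located minimum at ωB97M-V/def2-TZVP//B3LYP-D3(BJ)/def2-SVP in the gas phase, came out 1.0 kcal/mol too large, which counts as a hit. With dimethoxymethyl on C4 in place of cyclopropyl, the barrier in electronic energy above the reactant at its lowest located minimum at ωB97M-V/def2-TZVP//B3LYP-D3(BJ)/def2-SVP in the gas phase of the dimethoxymethyl member lies 1.5 kcal/mol above that of the cyclopropyl member.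

Now the transition states, and the bond at the carbon carrying the group. By bond order is meant the Wiberg bond order in the IAO basis, at B3LYP-D3(BJ)/def2-SVP. For C7-C4, the two members are about the same in the C7-C4 distance and the share of its change in bond order that C7-C4 has made, all at the transition state. Along the path, the transition state is central in both members.

On the product side, the reaction energy in electronic energy between the separate, relaxed molecules of the two sides at ωB97M-V/def2-TZVP//B3LYP-D3(BJ)/def2-SVP in the gas phase for the dimethoxymethyl member, 5.6 kcal/mol, is higher than that for the cyclopropyl member, 0.0 kcal/mol.

One more pair of barriers to keep for later: the barrier in electronic energy above the reactant at its lowest located minimum at B3LYP-D3(BJ)/def2-SVP in the gas phase for the cyclopropyl member, 36.6 kcal/mol, is lower than that for the dimethoxymethyl member, 39.5 kcal/mol.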